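Start with what sits on the reacting atoms in `C[c:1]1[n:6][n:9][n:2](-c2ccccc2Cl)[n:7]1>>C[C:1]#[N+:7][N-:2]c1ccccc1Cl.[N:6]#[N:9]`: a methyl group on C1, and on N2 a phenyl ring that carries chlorine on the carbon next to its point of attachment. What else is on the ring? Nothing: N6, N9 and N7 bear no substituent. Count the ring atoms on the left and you get five, one carbon and four nitrogens, so this is a tetrazole. C1 stands between N6 and N7, and N2 stands between N9 and N7. So N7 is the nitrogen bonded to both substituted ring atoms, and N6 and N9 are the remaining pair, bonded to each other.

What leaves? Look at the right side: `[N:6]#[N:9]`, dinitrogen, built from N6 and N9. To free that pair, two bonds must break, C1-N6 and N2-N9. What stays behind? The open chain `C[C:1]#[N+:7][N-:2]c1ccccc1Cl`, with the methyl group still on C1, the chlorinated phenyl ring still on N2, and N7 bonded to both. As drawn it carries a positive formal charge on N7 and a negative one on N2. C1-N7 is drawn there as a triple bond, and N6-N9 is drawn as a triple bond in the dinitrogen. Does any bond form between atoms that were apart in the ring? No: every bond in the products joins atoms already bonded in the reactant. So one ring gives two molecules, each holding part of the old ring.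

How high is the saddle point on the way there? Energies are electronic, at B3LYP-D3(BJ)/def2-SVP; the barrier is counted from the minimum at the reactant end of the path; each number in a solvent rests on single points at the gas-phase geometries and is set against the gas phase; 0.5 kcal/mol or less counts as about the same. For this ring opening the calculation finds a barrier of 35.5 kcal/mol in the gas phase. The chlorinated phenyl ring stays on N2 throughout the step. The conductor-like model raises the barrier by 2.4 kcal/mol in acetonitrile and raises it by 1.4 kcal/mol in toluene. SMD raises the barrier by 3.0 kcal/mol in acetonitrile and raises it by 1.8 kcal/mol in toluene. Between the conductor-like model and SMD the barrier differs most for acetonitrile: by 0.6 kcal/mol, SMD's being the higher. Charges are IAO charges. The labelled atoms are the ring atoms of the reactant as drawn, C1, N6, N9, N2 and N7; C1-N6 and N2-N9 break, and C1-N7 and N6-N9 gain bond order. Signs aside, the labelled atoms bear 0.48 e less charge at the transition state than at the reactant end of the path. Of every 100 steps computed alike whose labelled atoms bear over 0.10 e less charge, signs aside, at the transition state, acetonitrile in the conductor-like model lowers the barrier in 31, leaves it about the same in 36 and raises it in 33: this step is one of the 33 with the higher barrier; in SMD acetonitrile raises this step's barrier.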